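`COC(=O)[C:2]#[N+:1][N-:9]C.C1CC[C:3](=[O:5])C1`

The bonds change in a ring of five atoms, C2, N1, N9, C3 and O5, in the reaction `COC(=O)[C:2]#[N+:1][N-:9]C.C1CC[C:3](=[O:5])C1>>COC(=O)[C:2]1=[N:1][N:9](C)[C:3]2(CCCC2)[O:5]1`. The step drawn here, read from left to right, is a 1,3-dipolar cycloaddition of a nitrile imine to a carbonyl group.

Which bonds are involved? C2-O5 and N9-C3 are the new bonds, and they close the ring. O5-C3 drops to a single bond, and N1-C2 drops from a triple to a double bond. In `C[N-:9][N+:1]#[C:2]C(=O)OC`, N1 carries the formal positive charge and N9 the formal negative charge; the product as drawn has neither charge. C3, the carbonyl carbon of `O=C1CCCC1`, becomes the atom shared by two rings.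

How high is the barrier of this step? From where is it counted? Does the figure move with the level of theory or with the medium?

Take the height first. Here energies are given in electronic energy at ωB97M-V/def2-TZVP//B3LYP-D3(BJ)/def2-SVP in the gas phase and a barrier is counted from the separated molecules, unless something else is named. For this step, the calculation gives a 9.2 kcal/mol barrier at ωB97M-V/def2-TZVP//B3LYP-D3(BJ)/def2-SVP in the gas phase, in electronic energy, above the separated molecules.

Now the starting point. The two molecules also form a complex, a minimum at the reactant end of the path. The same saddle point carries a 16.9 kcal/mol barrier at ωB97M-V/def2-TZVP//B3LYP-D3(BJ)/def2-SVP in the gas phase, in electronic energy, above the complex of the two partners. How far apart do the two zeros lie at the level of the geometry? Counted from the complex of the two partners the barrier in electronic energy at B3LYP-D3(BJ)/def2-SVP in the gas phase is 10.6 kcal/mol higher than counted from the separated molecules. The depth of the complex is no sharp number here: in a double-zeta basis close partners borrow each other's basis functions, and that lowers both the complex and the transition state by a few kcal/mol against the separated molecules.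

Next, the level of theory. What do other levels make of the same structures? Level after level on the same structures (the saddle point and the minima on both sides, from B3LYP-D3(BJ)/def2-SVP), the barrier in electronic energy above the separated molecules in the gas phase reads 5.2 kcal/mol at B3LYP-D3(BJ)/def2-SVP, 5.1 kcal/mol at PBE0-D3(BJ)/def2-SVP, 10.4 kcal/mol at ωB97X-D/6-311+G(d,p), 7.8 kcal/mol at ωB97X-D/def2-SVP and 9.2 kcal/mol at ωB97M-V/def2-TZVP. Each of these can then be set against the level of the geometry. With B3LYP-D3(BJ)/def2-SVP as the reference, PBE0-D3(BJ)/def2-SVP//B3LYP-D3(BJ)/def2-SVP moves the barrier, counted from the separated molecules, by no more than 0.1 kcal/mol, in electronic energy in the gas phase: the two values count as about the same. Two further comparisons remain. With B3LYP-D3(BJ)/def2-SVP as the reference, ωB97X-D/def2-SVP//B3LYP-D3(BJ)/def2-SVP gives a barrier, counted from the separated molecules, that is 2.6 kcal/mol higher, in electronic energy in the gas phase. With B3LYP-D3(BJ)/def2-SVP as the reference, ωB97X-D/6-311+G(d,p)//B3LYP-D3(BJ)/def2-SVP gives a barrier, counted from the separated molecules, that is 5.2 kcal/mol higher, in electronic energy in the gas phase.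

Does a surrounding medium move the count as well? Two solvents, each in two continuum models, give four answers. For the first solvent, the barrier, counted from the separated molecules, rises by 1.7 kcal/mol on the way from the gas phase into a conductor-like polarizable continuum model of toluene, at B3LYP-D3(BJ)/def2-SVP, in electronic energy. In its second model, the barrier, counted from the separated molecules, rises by 2.1 kcal/mol on the way from the gas phase into the SMD (solvation model based on density) continuum model of toluene, at B3LYP-D3(BJ)/def2-SVP, in electronic energy. For the other solvent, the barrier, counted from the separated molecules, rises by 2.9 kcal/mol on the way from the gas phase into a conductor-like polarizable continuum model of acetonitrile, at B3LYP-D3(BJ)/def2-SVP, in electronic energy. In its second model, the barrier, counted from the separated molecules, rises by 3.0 kcal/mol on the way from the gas phase into the SMD (solvation model based on density) continuum model of acetonitrile, at B3LYP-D3(BJ)/def2-SVP, in electronic energy.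

Where does the step lead? It ends in `COC(=O)[C:2]1=[N:1][N:9](C)[C:3]2(CCCC2)[O:5]1`, with the ester group on C2 and the methyl group on N9. The step has a reaction energy of -36.4 kcal/mol at B3LYP-D3(BJ)/def2-SVP in the gas phase, in electronic energy, between the minima at the two ends of the path. The path shows a reaction energy of -43.8 kcal/mol at ωB97M-V/def2-TZVP//B3LYP-D3(BJ)/def2-SVP in the gas phase, in electronic energy, between the minima at the two ends of the path.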